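On seeing the structures, the forecaster thought of an uncatalysed insertion of a small molecule into an amide-type bond. The reaction is `[C-:3]#[O+:7].CC(=O)[C:2](=O)[NH:6]O>>CC(=O)[C:2](=O)[C:3](=[O:7])[NH:6]O`. As drawn, `[C-:3]#[O+:7]` enters between the acyl carbon C2 and the nitrogen N6 of `CC(=O)[C:2](=O)[NH:6]O`: C3-C2 forms, N6-C3 forms, and N6-C2 breaks, all in the same step. The nitrogen keeps its hydroxyl group and its hydrogen, and C2 keeps its own oxygen and the neighbouring acetyl group. The product `CC(=O)[C:2](=O)[C:3](=[O:7])[NH:6]O` carries three carbonyl carbons in a row, the new one bonded to N6.

The forecaster reasoned that C2, C3 and N6 would have to pass through a tight three-centre arrangement. It reasoned that a strong amide bond would be cleaved there while the two new bonds were still incomplete. The forecaster judged the incoming carbon to be a poor nucleophile toward a neutral carbonyl carbon, and it judged the same carbon to be a poor electrophile toward nitrogen. Both parts of the reorganisation were therefore expected to be costly. The forecaster thought that the adjacent ketone on C2 and the hydroxyl group on N6 would ease the cleavage somewhat, but it expected the cyclic geometry to keep the barrier at the level of uncatalysed insertions into polar single bonds. The forecaster argued that the new amide would recover what the old one gave up, so the overall energy change should be close to nothing. From that it inferred a saddle point lying midway along the path. For the geometry, the forecaster pictured the old bond from nitrogen as strongly stretched. The new bond from nitrogen was expected to be already advanced, since the forecaster thought the nitrogen lone pair would reach the incoming carbon more readily than the carbon-carbon bond would form.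

Now the calculation. For the names used from here on, partner A is `[C-:3]#[O+:7]`, which bears C3 and O7, and partner B is `CC(=O)[C:2](=O)[NH:6]O`, which bears C2 and N6. At the optimised saddle point three of the four labelled atoms, C2, C3 and N6, form a ring, and C3-O7 lies outside it. The structure has a single imaginary frequency of 396i cm-1. The bond from nitrogen to the incoming carbon is taken up at this point: the saddle point shows N6-C3 at 1.80 Å at the transition state, against N6-C3 at 1.34 Å at the product end of the path. The blind forecast of 1.60 Å for N6-C3 at the transition state came out 0.20 Å too short. The bond that has to go is N6-C2; the path starts with N6-C2 at 1.34 Å at the reactant end of the path and reaches N6-C2 at 1.59 Å at the transition state. For this distance, the forecast of 1.90 Å for N6-C2 came out 0.31 Å too long. The third side of the ring is the carbon-carbon contact, found as C3-C2 at 1.60 Å, with C3-C2 at 1.52 Å at the product end of the path.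

How far have the bonds changed in electronic terms? On the definitions, charges are IAO charges and bond orders are Wiberg bond orders in the IAO basis, at B3LYP-D3(BJ)/def2-SVP. Bond by bond, C3-C2 has covered 82% of the way to its product bond order at the transition state, while N6-C3 has covered 40% of the way to its product bond order. The forecaster's guess that N6-C3 would form ahead of C3-C2 does not hold. For the breaking bond, N6-C2 has covered 44% of the way to its product bond order. Over the ring as a whole, the three forming and breaking bonds have made 55% of their change in bond order on average, and the saddle point has a synchronicity of 0.76 at the transition state. On the place of the saddle point along the path, the blind forecast that the transition state would be central holds: the saddle point is central.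

What remains is the height of the saddle point. A convention comes before the energies: unless something else is named, an energy here is an electronic energy at ωB97M-V/def2-TZVP on geometries from B3LYP-D3(BJ)/def2-SVP in the gas phase, and a barrier is counted from the separated molecules. Splitting the climb between the two molecules, the electronic distortion energy of partner A at B3LYP-D3(BJ)/def2-SVP in the gas phase, 0.8 kcal/mol, is smaller than that of partner B, 30.2 kcal/mol. The geometry level itself yields a barrier in electronic energy above the separated molecules at B3LYP-D3(BJ)/def2-SVP in the gas phase that comes to 51.3 kcal/mol. The single-point refinement yields a barrier in electronic energy above the separated molecules at ωB97M-V/def2-TZVP//B3LYP-D3(BJ)/def2-SVP in the gas phase that comes to 57.5 kcal/mol. The blind forecast of 55.0 kcal/mol for the barrier in electronic energy above the separated molecules at ωB97M-V/def2-TZVP//B3LYP-D3(BJ)/def2-SVP in the gas phase came out 2.5 kcal/mol too low.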